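`C[C:7]#[N+:1][CH-:5][C:3](Cl)=[CH2:2]>>C[C:7]1=[N:1][CH:5]=[C:3](Cl)[CH2:2]1`

`C[C:7]#[N+:1][CH-:5][C:3](Oc1ccccc1)=[CH2:2]>>C[C:7]1=[N:1][CH:5]=[C:3](Oc2ccccc2)[CH2:2]1`

The pair shown is made of two reactions of a single class: each time, from left to right as drawn, a 1,5-electrocyclisation of a C-vinyl nitrile ylide.

The chloro member and the phenoxy member differ in one group: C3 carries a chlorine atom in the chloro member and a phenoxy group, bound through its oxygen atom, in the phenoxy member. On the left-hand side of each reaction stands an open chain. In it, C7 is triply bonded to N1, N1 carries a positive formal charge, its neighbour C5 carries a negative one, and C5 is joined to C3, which is doubly bonded to the terminal methylene carbon C2. On the right-hand side stands a neutral five-membered ring of C7, N1, C5, C3 and C2. The change in the drawing is the same for both members. C7-C2 forms and closes the ring. C7-N1 drops to a double bond. C5-C3 rises to a double bond. C3-C2 drops to a single bond. The formal charges on N1 and C5 are gone. On both sides the changed group stands directly on C3, itself an atom whose bonds change, and next to C2, one end of the new bond.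

The four numbers rest on the structures optimised at B3LYP-D3(BJ)/def2-SVP, on which the harmonic frequencies are computed at the same level; lower means more negative or less positive, and a lower member is named only where the two differ by more than 1.0 kcal/mol; only the kind of energy changes; level and medium stay B3LYP-D3(BJ)/def2-SVP and the gas phase; one definition serves both members: right-hand side less left-hand side, taken between the reactant and the product, each at its lowest located minimum; the conditions behind a free energy are an ideal gas at 1 atm for each molecule, and 298.15 K.

For the reaction energy in electronic energy the calculation returns -39.7 kcal/mol for the chloro member and -38.9 kcal/mol for the phenoxy member; the two differ by 0.8 kcal/mol: too close to call.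

In free energy the chloro member shows a reaction energy of -36.1 kcal/mol, the phenoxy member one of -34.8 kcal/mol; the difference comes to 1.3 kcal/mol, and the lower value belongs to the chloro member.

The difference, the phenoxy member's reaction energy less the chloro member's, is itself a reaction energy: that of a formal exchange, the phenoxy member's reaction run forwards and the chloro member's run backwards.

On going from electronic energy to free energy the reaction energy of the chloro member shifts by +3.6 kcal/mol, the one of the phenoxy member by +4.1 kcal/mol; the difference was +0.8 kcal/mol and becomes +1.3 kcal/mol: a change of 0.5 kcal/mol.

From 98 reactions of this class 112 pairs were formed and counted: a reaction energy shifts by 3.9 kcal/mol in the median, a difference by 0.6 kcal/mol (sizes only); eight in ten differences change by 1.1 kcal/mol at most; of 81 pairs with a lower member in electronic energy, that member is still the lower in free energy in 78, the other one in none, and the call is too close in 3; the pairs counted for the class include this pair.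

If a further pair from the class is to be judged, the difference in electronic energy is kept as the estimate in free energy, with 1.1 kcal/mol either way covering eight cases out of ten; of the 81 ranked pairs the ranking survives in 78; single reaction energies are shifted at least twice as much, 3.9 kcal/mol against 0.6 kcal/mol in the median; the accuracy of the harmonic treatment is not what these counts test.

This pair: a change of 0.5 kcal/mol in the difference, within the 1.1 kcal/mol that covers eight pairs in ten; in electronic energy no lower member can be named, while in free energy the chloro member lies lower.

How often such an estimate holds was counted on some computed cases of the class; for further cases it may hold less often.

On the same geometries the more reliable ωB97M-V/def2-TZVP gives electronic reaction energies of -49.3 kcal/mol for the chloro member and -47.1 kcal/mol for the phenoxy member. By those values the chloro member has the lower reaction energy.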